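`[CH3:3][OH:5].FC(F)(F)[C:6](c1ccccn1)=[O:9]>>[CH2:3]=[O:5].FC(F)(F)[C@H:6](c1ccccn1)[OH:9]`

`[CH3:3][OH:5].CC(C)C[C:6](C(F)(F)F)=[O:9]>>[CH2:3]=[O:5].CC(C)C[C@@H:6](C(F)(F)F)[OH:9]`

The two reactions drawn here belong to one class: read from left to right, each is an uncatalysed transfer of two hydrogens from an alcohol to a carbonyl group.

What stays the same in the 2-pyridyl member and the isobutyl member is the alcohol, methanol, with its carbon C3 and its oxygen O5, and the ketone carbonyl group, with its carbon C6 and its oxygen O9. A trifluoromethyl group stands on C6 in both ketones. Two bonds form, H3-C6 and H5-O9, and two break, H3-C3 and O5-H5: H3 is a hydrogen of the methyl group of methanol, and H5 is its hydroxyl hydrogen. C3-O5 rises to a double bond, and C6-O9 drops to a single bond. The one group that is changed is the other substituent on C6, and it stands directly on that atom, which gains a bond. In the 2-pyridyl member this substituent is a pyridine ring, joined through the ring carbon next to the nitrogen. The ring has six atoms, one of them nitrogen. In the isobutyl member it is a chain: a methylene carbon bound to a carbon that carries two methyl groups. Neither substituent holds a bond that forms or breaks. Each reaction gives formaldehyde from methanol. The other product is a secondary alcohol that keeps both groups on C6.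

The geometries come from B3LYP-D3(BJ)/def2-SVP for both kinds of energy, the harmonic frequencies from the same level; all barriers here come from one level, B3LYP-D3(BJ)/def2-SVP, in the gas phase; both members' barriers are counted from the separated molecules; gaps of 1.0 kcal/mol or less are left uncalled; for the free energies every molecule counts as an ideal gas at 1 atm and 298.15 K; from two separated molecules a barrier in free energy also counts the free motion that is lost when the two move as one at the saddle point, which the electronic energy leaves out.

In electronic energy the barrier is 19.7 kcal/mol for the 2-pyridyl member and 19.9 kcal/mol for the isobutyl member; at 0.2 kcal/mol apart the two are too close to call.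

In free energy one finds a barrier of 28.4 kcal/mol for the 2-pyridyl member and of 30.1 kcal/mol for the isobutyl member; the 2-pyridyl member's is the lower by 1.7 kcal/mol.

From electronic energy to free energy the 2-pyridyl member's barrier moves by +8.7 kcal/mol and the isobutyl member's by +10.2 kcal/mol; the gap, the isobutyl member's barrier less the 2-pyridyl member's, goes from +0.2 kcal/mol to +1.7 kcal/mol: a move of 1.5 kcal/mol.

Across 250 counted pairs of 226 reactions in this class, barriers move by 9.8 kcal/mol in the median, gaps by 0.5 kcal/mol, each taken without its sign; in eight of ten pairs the gap moves by 0.9 kcal/mol at most; of the 136 pairs whose gap is called in electronic energy, the order in free energy is the same in 110, the reverse in none and too close to call in 26; this pair is one of those counted.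

For a further pair of this class, take the gap in electronic energy as the estimate of the gap in free energy, usually to within 0.9 kcal/mol; a single barrier is another matter: its median move, 9.8 kcal/mol, is at least twice the gap's, 0.5 kcal/mol; how true the harmonic treatment is lies outside these numbers.

The gap of this pair moves by 1.5 kcal/mol, which lies beyond the 0.9 kcal/mol that covers eight cases of ten; too close to call in electronic energy, the pair's order is called in free energy: the 2-pyridyl member has the lower barrier.

How often such an estimate holds was counted on some computed cases of the class; for further cases it may hold less often.

Outside that comparison, on the same geometries, the more reliable ωB97M-V/def2-TZVP gives electronic barriers of 28.5 kcal/mol for the 2-pyridyl member and 29.7 kcal/mol for the isobutyl member. By those values the 2-pyridyl member has the lower barrier.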